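Start from the drawing. In `C[S@:1](=[O:2])[C:9]1(C#N)CCC[CH2:7]1` C9 carries a cyano group and S1, and in `C[S@@:1](=[O:2])[C:9]1(c2ccco2)CCC[CH2:7]1` C9 carries a 2-furyl ring and S1. S1 bears a methyl group and O2. H7 sits on C7, the ring carbon next to C9. The ring is a cyclopentane in both reactants.

As drawn, the cyano member runs `C[S@:1](=[O:2])[C:9]1(C#N)CCC[CH2:7]1>>C[S:1][OH:2].N#C[C:9]1=[CH:7]CCC1`, and the 2-furyl member runs `C[S@@:1](=[O:2])[C:9]1(c2ccco2)CCC[CH2:7]1>>C[S:1][OH:2].c1coc([C:9]2=[CH:7]CCC2)c1`. H7-O2 forms, H7-C7 breaks, C9-S1 breaks, S1-O2 drops to a single bond, and C7-C9 rises to a double bond. The one change is the group on C9, directly on an atom that loses a bond. C7 has the group one atom away.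

The forecaster reasoned that C9 would take on some positive character as sulfur departed. It expected the 2-furyl ring to feed electron density into C9 and to conjugate with the new double bond. It expected the cyano group to pull density away from C9 and to tighten the carbon-sulfur bond in the reactant. The forecaster concluded that the 2-furyl member would have the lower barrier. It argued that the gap should stay limited, since the charge separation at C9 would only be partial.

Unless something else is named, barriers are counted from the reactant at its lowest located minimum and given in electronic energy, in the gas phase, at ωB97M-V/def2-TZVP//B3LYP-D3(BJ)/def2-SVP. On the ordering of the two members, the blind forecast that the 2-furyl member would have the lower barrier holds: the barrier in electronic energy above the reactant at its lowest located minimum at ωB97M-V/def2-TZVP//B3LYP-D3(BJ)/def2-SVP in the gas phase for the 2-furyl member, 30.4 kcal/mol, is lower than that for the cyano member, 31.5 kcal/mol. The blind forecast of 3.0 kcal/mol for the gap by which the 2-furyl member would lie below the other, both barriers taken in electronic energy above the reactant at its lowest located minimum at ωB97M-V/def2-TZVP//B3LYP-D3(BJ)/def2-SVP in the gas phase, came out 1.9 kcal/mol too large, which counts as a hit. In the calculation, going from the cyano group to the 2-furyl ring, the barrier in electronic energy above the reactant at its lowest located minimum at ωB97M-V/def2-TZVP//B3LYP-D3(BJ)/def2-SVP in the gas phase of the 2-furyl member lies 1.1 kcal/mol below that of the cyano member.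

Now the transition states. The group sits on C9. The bond to ask about next is C9-S1. Bond orders are Wiberg bond orders in the IAO basis, at B3LYP-D3(BJ)/def2-SVP. In the optimised structures, C9-S1 at the transition state of the 2-furyl member, 2.65 Å, is longer than that bond at the transition state of the cyano member, 2.54 Å. The share of its change in bond order that C9-S1 has made at the transition state of the 2-furyl member, 66%, is larger than that at the transition state of the cyano member, 59%.

Then the hydrogen in transit. The two members are about the same in the H7-O2 distance, the H7-C7 distance, the share of its change in bond order that H7-O2 has made and the share of its change in bond order that H7-C7 has made, all at the transition state. The cyano member has 1.30 Å for H7-O2 and 1.30 Å for H7-C7 and 2.54 Å for C9-S1 at the transition state of the cyano member, and the 2-furyl member has 1.33 Å for H7-O2 and 1.28 Å for H7-C7 and 2.65 Å for C9-S1 at the transition state of the 2-furyl member. H7-C7 and H7-O2 are about equally far along at the transition state of the cyano member, and at the transition state of the 2-furyl member, H7-C7 and H7-O2 are about equally far along. Setting the sulfur bond against H7-O2 and H7-C7, at the transition state of the 2-furyl member, H7-O2 is less advanced than C9-S1. C9-S1 is further along than H7-C7 at the transition state of the 2-furyl member. As for the place on the path, the transition state is central in both members.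

At the end of the step, the reaction energy in electronic energy between the separate, relaxed molecules of the two sides at ωB97M-V/def2-TZVP//B3LYP-D3(BJ)/def2-SVP in the gas phase for the cyano member, 15.0 kcal/mol, and that for the 2-furyl member, 14.9 kcal/mol, are about the same. Another pair of energies for the same two members: the barrier in electronic energy above the reactant at its lowest located minimum at B3LYP-D3(BJ)/def2-SVP in the gas phase for the 2-furyl member, 15.4 kcal/mol, is lower than that for the cyano member, 17.1 kcal/mol.

Does the C9-S1 distance at the transition state go along with the barrier here?

In this pair the lower barrier in electronic energy above the reactant at its lowest located minimum at ωB97M-V/def2-TZVP//B3LYP-D3(BJ)/def2-SVP in the gas phase goes with the longer C9-S1 distance at the transition state.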